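In `c1ccc([N-:8][N+:9]#[CH:2])cc1.c1cncc([C:1]#[CH:5])c1>>c1ccc(-[n:8]2[n:9][cH:2][c:1](-c3cccnc3)[cH:5]2)cc1`, a phenyl group sits on N8, C2 bears a hydrogen, a pyridyl ring sits on C1 and C5 bears a hydrogen. As drawn, from left to right, this step is a 1,3-dipolar cycloaddition of a nitrile imine to an alkyne. C2-C1 forms and N8-C5 forms, closing a ring of five atoms.

From the structures one would expect the phenyl group on N8 to delocalize the negative charge and stabilize the dipole slightly, which would raise the barrier. The forecaster reasoned that the hydrogen on C2 would leave the approach to C1 open. The forecaster thought that the pyridyl ring on C1 would act as a mild acceptor and speed up the addition. The forecaster argued that two pi bonds would give way to two new sigma bonds and that an aromatic ring would appear. It reasoned that the step would run downhill on that account. The forecaster thought that the phenyl group would trim the energy released, because N8 would lose some conjugation in the ring.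

The question now is how high the saddle point stands. Unless the sentence names something else, read every energy as electronic energy at ωB97M-V/def2-TZVP on geometries from B3LYP-D3(BJ)/def2-SVP in the gas phase and every barrier as measured from the separated molecules. The saddle point presents a barrier that comes to 9.1 kcal/mol above the separated molecules, in electronic energy at ωB97M-V/def2-TZVP//B3LYP-D3(BJ)/def2-SVP in the gas phase. The blind forecast of 12.0 kcal/mol for the barrier in electronic energy above the separated molecules at ωB97M-V/def2-TZVP//B3LYP-D3(BJ)/def2-SVP in the gas phase was 2.9 kcal/mol too high.

The kinds of energy come next. With the vibrations at rest, the step shows a barrier that comes to 9.6 kcal/mol above the separated molecules, in electronic energy with zero-point energy at ωB97M-V/def2-TZVP//B3LYP-D3(BJ)/def2-SVP in the gas phase. The next kind gives a barrier that comes to 9.5 kcal/mol above the separated molecules, in enthalpy at ωB97M-V/def2-TZVP//B3LYP-D3(BJ)/def2-SVP in the gas phase. The free energy of activation is the free-energy difference between the saddle point and the reactants, the quantity that enters the rate of a step. The step then shows a barrier that comes to 21.2 kcal/mol above the separated molecules, in free energy (harmonic, 1 atm) at ωB97M-V/def2-TZVP//B3LYP-D3(BJ)/def2-SVP in the gas phase. Its treatment of the low modes leads to a barrier that comes to 23.0 kcal/mol above the separated molecules, in free energy (low modes after Grimme, 1 atm) at ωB97M-V/def2-TZVP//B3LYP-D3(BJ)/def2-SVP in the gas phase. A change of standard state leads to a barrier that comes to 19.3 kcal/mol above the separated molecules, in free energy (harmonic, 1 M) at ωB97M-V/def2-TZVP//B3LYP-D3(BJ)/def2-SVP in the gas phase. With both changes the step shows a barrier that comes to 21.1 kcal/mol above the separated molecules, in free energy (low modes after Grimme, 1 M) at ωB97M-V/def2-TZVP//B3LYP-D3(BJ)/def2-SVP in the gas phase. The same comparison on the geometry's own level runs as follows: at B3LYP-D3(BJ)/def2-SVP in the gas phase, free energy (harmonic, 1 M) in place of electronic energy raises the barrier, counted from the separated molecules, by 10.2 kcal/mol.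

The geometries stay fixed while the method changes. Level after level on the same structures (the saddle point and the minima on both sides, from B3LYP-D3(BJ)/def2-SVP), the barrier in electronic energy above the separated molecules in the gas phase reads 6.0 kcal/mol at B3LYP-D3(BJ)/def2-SVP, 10.6 kcal/mol at B3LYP/6-31G(d), 8.0 kcal/mol at B3LYP-D3(BJ)/def2-TZVP, 10.9 kcal/mol at M06-2X/def2-TZVP and 9.1 kcal/mol at ωB97M-V/def2-TZVP. Three pairings come next. In the first, with B3LYP-D3(BJ)/def2-SVP as the reference, B3LYP-D3(BJ)/def2-TZVP//B3LYP-D3(BJ)/def2-SVP gives a barrier, counted from the separated molecules, that is 2.0 kcal/mol higher, in electronic energy in the gas phase. In the second, with B3LYP-D3(BJ)/def2-SVP as the reference, B3LYP/6-31G(d)//B3LYP-D3(BJ)/def2-SVP gives a barrier, counted from the separated molecules, that is 4.6 kcal/mol higher, in electronic energy in the gas phase. In the third, with B3LYP-D3(BJ)/def2-SVP as the reference, M06-2X/def2-TZVP//B3LYP-D3(BJ)/def2-SVP gives a barrier, counted from the separated molecules, that is 4.9 kcal/mol higher, in electronic energy in the gas phase.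

Continuum solvent comes last among the comparisons. For the first model, going from the gas phase to a conductor-like polarizable continuum model of acetonitrile at B3LYP-D3(BJ)/def2-SVP, in electronic energy, raises the barrier, counted from the separated molecules, by 1.6 kcal/mol. For the second, going from the gas phase to the SMD (solvation model based on density) continuum model of acetonitrile at B3LYP-D3(BJ)/def2-SVP, in electronic energy, moves the barrier, counted from the separated molecules, by 0.9 kcal/mol: the two values count as about the same. For the third, going from the gas phase to a conductor-like polarizable continuum model of toluene at B3LYP-D3(BJ)/def2-SVP, in electronic energy, moves the barrier, counted from the separated molecules, by 0.9 kcal/mol: the two values count as about the same. For the fourth, going from the gas phase to the SMD (solvation model based on density) continuum model of toluene at B3LYP-D3(BJ)/def2-SVP, in electronic energy, moves the barrier, counted from the separated molecules, by 0.5 kcal/mol: the two values count as about the same.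

The path ends in a -105.6 kcal/mol reaction energy between the minima at the two ends of the path, in electronic energy at ωB97M-V/def2-TZVP//B3LYP-D3(BJ)/def2-SVP in the gas phase. The same minima show a -102.2 kcal/mol reaction energy between the minima at the two ends of the path, in electronic energy at B3LYP-D3(BJ)/def2-SVP in the gas phase. The two sides also show a -109.9 kcal/mol reaction energy between the separate, relaxed molecules of the two sides, in electronic energy at ωB97M-V/def2-TZVP//B3LYP-D3(BJ)/def2-SVP in the gas phase. The blind forecast of -76.0 kcal/mol for the reaction energy in electronic energy between the separate, relaxed molecules of the two sides at ωB97M-V/def2-TZVP//B3LYP-D3(BJ)/def2-SVP in the gas phase was 33.9 kcal/mol too high.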